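On seeing the structures, the forecaster thought of an ethyl group shifting within one molecule between two carbons that share a nitrogen neighbour. The reactant is `C[CH2:8][C:5](N)(N)[N:6]=[C:1]=N` and the product is `[H]/N=[C:1](\[N:6]=[C:5](N)N)[CH2:8]C`. As drawn, C8 is bonded to C5 in the reactant and to C1 in the product, and N6 is bonded to both C5 and C1 on either side. C8-C5 breaks and C8-C1 forms. C5-N6 rises to a double bond, and C1-N6 drops to a single bond. The four atoms C8, C5, N6 and C1 make up the ring of the transition state.

The forecaster reasoned that the two amino groups on C5, with N6 as a third nitrogen, would all donate into C5 as the ethyl carbon leaves, and that the breaking bond should therefore be weak. The forecaster pictured C1 as an electrophilic carbon that would accept the migrating carbon readily. The forecaster inferred a polarised transition state, in which C8 would carry some carbanion character and C5 some cationic character. In the forecaster's view such polarisation should spare the step the cost of a purely covalent alkyl shift. Against this, the forecaster judged a primary alkyl carbon to be a poor migrating group, and it thought the four-membered arrangement would add to the cost. The barrier was guessed from the balance of these arguments, with the donation at C5 expected to bring it down somewhat.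

On the look of the transition state, the forecaster assumed a product much more stable than the reactant, which should push the saddle point toward the reactant side. The forecaster argued that the migrating carbon would nonetheless have to sit between C5 and C1 in a nearly symmetrical manner. The forecaster concluded that the transition state would be central, and it expected the breaking bond to be the shorter of the two.

The geometry comes before the energies. The optimised saddle point has lengths of 2.30 Å for C8-C5 and 2.22 Å for C8-C1 at the transition state. The forecaster's guess that the breaking bond would be the shorter of the two does not hold. For the electronic description, the bond orders are of Wiberg's kind, in the IAO basis and the charges are IAO charges, at B3LYP-D3(BJ)/def2-SVP on the data set's geometries. The calculation gives C8-C5 with a bond order of 0.28 at the transition state and C8-C1 with a bond order of 0.32. On how much of its change each has made: C8-C5 stands at 72% of its change in bond order, and C8-C1 stands at 32% of its change in bond order. The two bonds to the bridging nitrogen appear as C1-N6 with a bond order of 1.57 and C5-N6 with a bond order of 1.06. The charges that bear on the polarised description are -0.47 e on C8, 0.34 e on C1 and 0.44 e on C5.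

For the energies, the level is B3LYP-D3/TZVP in the gas phase and the energies are given in electronic energy, unless something else is named; a barrier is counted from the reactant as the data set optimised it on its own. The saddle point and the energies, at B3LYP-D3/TZVP, come from the RGD1 data set, which assigned the saddle point to this reaction with a trained classifier and reports no path followed from it at a DFT level; ours, on the data set's geometries, are the bond orders and charges, at B3LYP-D3(BJ)/def2-SVP. The data set lists this step in the opposite direction: the side told here as the reactant is the one that it lists as the product, and the barrier told here is counted from the data set's own energies of the saddle point and of that side. The calculation gives a 68.5 kcal/mol barrier in electronic energy at B3LYP-D3/TZVP in the gas phase (above the reactant as the data set optimised it on its own). Between the two sides it gives a reaction energy in electronic energy at B3LYP-D3/TZVP in the gas phase (between the molecules of the two sides, each as the data set optimised it on its own) that comes to -22.0 kcal/mol. For the back reaction it gives a reverse barrier of 90.5 kcal/mol in electronic energy at B3LYP-D3/TZVP in the gas phase (above the product as the data set optimised it on its own).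

The verdicts can now be taken item by item. On the height of the barrier: the blind forecast of 38.0 kcal/mol for the barrier in electronic energy at B3LYP-D3/TZVP in the gas phase (above the reactant as the data set optimised it on its own) was 30.5 kcal/mol too low. On the position of the saddle point between the two sides: the blind forecast that the transition state would be central holds: this is a central transition state. On the breaking bond: the blind forecast of 2.05 Å for C8-C5 at the transition state was 0.25 Å too short. On the forming bond: the forecast of 2.15 Å for C8-C1 was 0.07 Å too short, which counts as a hit.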